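Question: what does the step `O=[N+]([O-])[C:5](=O)[CH2:1][CH2:3][CH3:7]>>[CH2:1]=[CH2:3].O=[N+]([O-])[C:5](=O)[CH3:7]` do to its bonds, and how high is its barrier? The bond C7-C5 has to be made in this step, and the bonds C1-C5 and C3-C7 have to be broken. What is called its class here: steps of two public data sets, computed anew, whose bonds form, break and change in order between the same elements and in the same pattern as this one's.

The reactant is an unbranched chain of four carbons that runs C7, C3, C1, C5. C5 is a carbonyl carbon: it has a double bond to an unlabelled oxygen, a single bond to the nitrogen of a nitro group, and a single bond to C1. It bears no hydrogen. The nitrogen is drawn with a formal positive charge and one of its two oxygens with a formal negative charge, so the molecule as a whole is neutral. C1 and C3 are methylene carbons with two hydrogens each, and C7 is a methyl carbon with three. C1 and C3 lie between C7 and C5, so the bond to be made links the two ends of the chain. No bond to hydrogen changes, and the carbonyl oxygen and the nitro group stay on C5 as drawn. At the saddle point the reacting atoms C5, C1, C3 and C7 form a ring of four atoms. The chain comes apart into two molecules. The new bond C7-C5 puts the methyl group on the carbonyl carbon, giving `CC(=O)[N+](=O)[O-]`, and C1-C3 rises to a double bond, giving ethene, `C=C`, whose two carbons each bear two hydrogens.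

Gas phase, electronic energies, barriers from the minimum at the reactant end of the path; the geometries come from B3LYP-D3(BJ)/def2-SVP. +0.9 kcal/mol: by so much this step's barrier moves from M06-2X/def2-TZVP, 94.2 kcal/mol, to ωB97M-V/def2-TZVP, 95.1 kcal/mol. Among the 413 steps of its class computed alike the median move is +0.6 kcal/mol; between -0.9 kcal/mol and +1.7 kcal/mol lie eight of ten: this step lies inside that span. The barrier at M06-2X/def2-TZVP with the class's median added came within 1.5 kcal/mol of the barrier at ωB97M-V/def2-TZVP in eight of ten or more of these steps: allow for as much on a next step of the class. This step's own sum, 94.8 kcal/mol, misses its barrier at ωB97M-V/def2-TZVP by 0.3 kcal/mol: within the allowance; taken as it is, the barrier at M06-2X/def2-TZVP misses that at ωB97M-V/def2-TZVP by 0.9 kcal/mol; this step is one of the 413 steps counted.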